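Let us start with what stands on the board, `COCc1c[cH:1][cH:8][cH:9][c:7]1[O:4][CH2:6][CH:10]=[CH2:5]`. We have a benzene ring whose carbon C7 carries an ether oxygen, O4, and O4 carries an allyl group: the methylene C6, then C10, then the terminal methylene C5. On one side of C7 sits a ring carbon that bears a methoxymethyl group. On the other side sits C9, which bears only a hydrogen, and beyond it come C8 and C1, also with one hydrogen each.

Now the product, `COCC1=C[CH:1]=[CH:8][C@H:9]([CH2:5][CH:10]=[CH2:6])[C:7]1=[O:4]`. C9-C5 forms and O4-C6 breaks. C7-O4 rises to a double bond, and C6-C10 rises to a double bond as well, while C10-C5 drops to a single bond. The allyl group has turned end for end, and C9 now holds four different neighbours, a hydrogen among them. In the transition state, six of the labelled atoms form a ring, O4, C6, C10, C5, C9 and C7, in a boat shape, and changes in C9-C8 and C8-C1 lie outside that ring.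

What we want to know is how high the saddle point lies. And once we have a number, which number is it? How does it move as we pass from one kind of energy to the next, and from one starting point to another?

We fix our convention: unless something else is named, an energy here is an electronic energy at ωB97M-V/def2-TZVP on geometries from B3LYP-D3(BJ)/def2-SVP in the gas phase, and a barrier is counted from the reactant at its lowest located minimum. On that footing the calculation finds a 44.1 kcal/mol barrier in electronic energy above the reactant at its lowest located minimum at ωB97M-V/def2-TZVP//B3LYP-D3(BJ)/def2-SVP in the gas phase.

We walk along the kinds of energy. With the vibrational ground level included, going from electronic energy to electronic energy with zero-point energy at B3LYP-D3(BJ)/def2-SVP in the gas phase lowers the barrier, counted from the reactant at its lowest located minimum, by 1.6 kcal/mol. Next in line, going from electronic energy to enthalpy at B3LYP-D3(BJ)/def2-SVP in the gas phase lowers the barrier, counted from the reactant at its lowest located minimum, by 1.9 kcal/mol. For the free energy, going from electronic energy to free energy (harmonic, 1 atm) at B3LYP-D3(BJ)/def2-SVP in the gas phase moves the barrier, counted from the reactant at its lowest located minimum, by 0.8 kcal/mol, which counts as about the same. The climb then comes out as a 43.3 kcal/mol barrier in free energy (harmonic, 1 atm) above the reactant at its lowest located minimum at ωB97M-V/def2-TZVP//B3LYP-D3(BJ)/def2-SVP in the gas phase.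

There is another way to handle soft vibrations, the one named after Grimme. The entropy of every vibration is placed between the harmonic-oscillator value and the free-rotor value, leaning toward the rotor as the vibration gets softer, while every other thermal term remains purely harmonic. Treated in this way, our step has a 43.1 kcal/mol barrier in free energy (low modes after Grimme, 1 atm) above the reactant at its lowest located minimum at ωB97M-V/def2-TZVP//B3LYP-D3(BJ)/def2-SVP in the gas phase.

Next, the starting point. The path that leads back from the saddle point ends in a minimum of its own, and from there we get a 43.1 kcal/mol barrier in electronic energy above the minimum at the reactant end of the path at ωB97M-V/def2-TZVP//B3LYP-D3(BJ)/def2-SVP in the gas phase.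

Finally the standard state, where we arrive at a 43.1 kcal/mol barrier in free energy (low modes after Grimme, 1 M) above the reactant at its lowest located minimum at ωB97M-V/def2-TZVP//B3LYP-D3(BJ)/def2-SVP in the gas phase.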